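The groups around the reacting atoms can be read straight off the drawing: `CC(=O)OC[C:6]#[C:3][CH2:4][O:9][CH:5]=[CH2:8]>>CC(=O)OC[C:6]([CH2:8][CH:5]=[O:9])=[C:3]=[CH2:4]`. As drawn, from left to right, this step is a propargyl Claisen-type [3,3]-sigmatropic rearrangement to an allene.

On the left stands one open-chain molecule with a carbon-carbon triple bond, C3-C6, in the middle of it. C6 carries a methylene that bears an acetate ester through oxygen, so the ester group stands one carbon away from C6. C3 carries the methylene C4. C4 in turn is bonded to O9, and O9 is the oxygen of a vinyl ether: its other neighbour is C5, a carbon with one hydrogen, joined by a double bond to the methylene end C8. The chain of reacting atoms runs C8, C5, O9, C4, C3, C6, with a double bond at one end of it and the triple bond at the other.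

The end carbon C8 and the alkyne carbon C6 are the two atoms that must join: C8-C6 forms, a new carbon-carbon bond. O9-C4 breaks, and that carbon-oxygen bond is the one link lost. C5-O9 rises to a double bond, and C8-C5 drops to a single bond. C4-C3 rises to a double bond, and C3-C6 drops from a triple to a double bond. At the saddle point the reacting atoms C8, C5, O9, C4, C3 and C6 form a ring of six atoms.

New in the product are the arm on C6, a methylene C8 bonded to the aldehyde carbon C5, and the run of two double bonds from C6 through C3 to the methylene end C4. C5 keeps its one hydrogen and now bears the aldehyde oxygen O9. C3 now has two double bonds and no other neighbour. C6 still carries the methylene with the acetate ester, whose bonds are the same on both sides of the arrow.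

Counted from the reactant at its lowest located minimum; in this class one molecule passes through the saddle point; all at B3LYP-D3(BJ)/def2-SVP, geometries and harmonic frequencies too, as an ideal gas at 298.15 K and 1 atm. A Gibbs free energy of activation adds to the electronic barrier the changes in zero-point energy, thermal enthalpy and, times minus the temperature, entropy. In electronic energy 27.4 kcal/mol, in free energy 26.4 kcal/mol: this reaction's correction comes to -1.0 kcal/mol. Four in five of 177 counted reactions of the class show a correction from -1.4 kcal/mol to +0.5 kcal/mol, median -0.6 kcal/mol; here it lies inside that range. For a further reaction of the class: its electronic barrier less 0.6 kcal/mol, margin 1.1 kcal/mol: enough in at least four of five counted reactions. What the median correction gives here, 26.8 kcal/mol, misses the computed 26.4 kcal/mol by 0.4 kcal/mol: inside the margin.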